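`[CH2:1]([n:8]1[c:4]([cH:10]nc1)-[c:2]1[cH:3][nH]c2[c:6]1[cH:7]c(C(OC)=O)cc2)C`

A: This is an indole, a six-membered ring fused to a five-membered ring with a ring nitrogen carrying hydrogen, and an imidazole, a five-membered ring with two nitrogens. The bond C4-C2 joins them, ring carbon to ring carbon, with C2 on the five-membered ring of the indole. A methyl ester sits on the six-membered ring, and an ethyl group sits on N8.

`[CH2:1]([n:8]1[c:4]([cH:10]nc1)-[c:2]1[cH:3][nH]c2[c:6]1[cH:7]c(C(OC)=O)cc2)C`

B: Where do the figures for this molecule come from?

A: The origin of energies and geometries is a neural network potential, OrbMol v2.

B: And what happens along C4-C2?

A: No bond forms or breaks: this is a biaryl-type turn through the plane.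

B: Then the neighbours of that bond decide the story. Who sits there?

A: Next to the axis, N8 bears a methylene carbon, C10 bears a hydrogen, C6 belongs to a fused ring and C3 bears a hydrogen.

B: The drawing leaves the path open. Which edges meet when the rings pass through one plane?

A: At the top N8 faces C3 and C10 faces C6.

B: And the other way of passing?

A: A second flat form, N8 beside C6, was left out.

B: How far apart do the ring planes stand along the way?

A: At the outset the angle between the two ring planes is about 90°, at the top 1°, at the finish about 50°. The torsion N8-C4-C2-C6 is -179° at the top.

B: Which hydrogens should I watch at the top?

A: Take H1 on the ethyl group, H3 on the five-membered ring of the indole, H10 on the imidazole, and H7 on the six-membered ring, beside the fusion carbon C6. At the top, where N8 meets C3, H1···H3 is down to 2.02 Å. On the edge where C10 faces C6, the closest contact at the top is H10···H7 at 1.96 Å.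

B: Does the frame give way anywhere, at the joining bond or at the angle beside it?

A: At the outset C4-C2 is 1.47 Å, at the top 1.46 Å, at the finish 1.46 Å. The angle N8-C4-C2 reads 126° at the top, against 123° at the outset and 125° at the finish.

B: What does the turn cost?

A: Gas-phase electronic energy is meant, measured from the first minimum, unless noted. The molecule climbs a 3.2 kcal/mol barrier in electronic energy. The path was followed from one initial conformer.

B: And where does it end up?

A: Counted from the start, the final form is 1.0 kcal/mol higher in electronic energy. That leaves 2.2 kcal/mol in electronic energy for the reverse step.

B: What stands behind the method that gave these figures?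

A: The potential stands in for ωB97M-V in def2-TZVPD.

B: And once heat and motion enter the count?

A: The turn then shows a barrier of 4.7 kcal/mol in free energy at 298 K, low modes after Grimme. The free energy of the step at 298 K comes to 1.1 kcal/mol.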